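How high is the barrier of this step, and does that number stay put from one level of theory to the next?

Let us begin with what the drawings tell us, before any energy comes in. The first molecule is `[S-:8][N+:7]#[C:4]c1ccccc1Cl`. Its C4 carries a benzene ring, and that ring has a chlorine on the carbon next to the one bonded to C4. C4 is triply bonded to N7, which bears a formal plus charge, and N7 holds S8, which bears a formal minus charge. The second molecule is `[CH2:6]=[CH:9]SC`. Here C9 carries a sulfur with a methyl group on it, while C6 is a bare methylene end.

Now write the whole change out: `Clc1ccccc1[C:4]#[N+:7][S-:8].CS[CH:9]=[CH2:6]>>CS[C@@H:9]1[S:8][N:7]=[C:4](c2ccccc2Cl)[CH2:6]1`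

As drawn, from left to right, this step is a 1,3-dipolar cycloaddition of a nitrile sulfide to an alkene.

Read the bonds off the two sides. Two bonds form, C4-C6 and S8-C9. C6-C9 drops to a single bond, and C4-N7, drawn triple on the left, is drawn double on the right. Count the ring atoms of the drawn product and you get five.

The saddle point and the minima on both sides were optimised at B3LYP-D3(BJ)/def2-SVP, and each other level here is a single point on those geometries. So we have two questions. How high is the climb, and how much energy separates the two sides? What does each single point give for them?

What follows is electronic energy at B3LYP-D3(BJ)/def2-SVP in the gas phase wherever nothing else is named, with each barrier counted from the separated molecules.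

For the climb to the saddle point, the calculation gives a barrier in electronic energy above the separated molecules at B3LYP-D3(BJ)/def2-SVP in the gas phase that comes to 2.6 kcal/mol. The step as a whole comes with a -44.9 kcal/mol reaction energy in electronic energy between the separate, relaxed molecules of the two sides at B3LYP-D3(BJ)/def2-SVP in the gas phase.

Take PBE0-D3(BJ)/def2-SVP next, which has the basis set of the optimisation. Its single point yields a barrier in electronic energy above the separated molecules at PBE0-D3(BJ)/def2-SVP//B3LYP-D3(BJ)/def2-SVP in the gas phase that comes to 2.1 kcal/mol. For the two ends of the step we find a -54.0 kcal/mol reaction energy in electronic energy between the separate, relaxed molecules of the two sides at PBE0-D3(BJ)/def2-SVP//B3LYP-D3(BJ)/def2-SVP in the gas phase. Set that barrier beside the one we began with: in electronic energy in the gas phase, the change from B3LYP-D3(BJ)/def2-SVP to PBE0-D3(BJ)/def2-SVP//B3LYP-D3(BJ)/def2-SVP moves the barrier, counted from the separated molecules, by 0.6 kcal/mol, which counts as about the same.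

Two single points remain, and both use another basis set. Let us go through them one at a time, in the same way.

With M06-2X/def2-TZVP the climb is a barrier in electronic energy above the separated molecules at M06-2X/def2-TZVP//B3LYP-D3(BJ)/def2-SVP in the gas phase that comes to 9.4 kcal/mol. The two ends now stand at a -46.1 kcal/mol reaction energy in electronic energy between the separate, relaxed molecules of the two sides at M06-2X/def2-TZVP//B3LYP-D3(BJ)/def2-SVP in the gas phase. Once more, place the barrier beside our starting value: in electronic energy in the gas phase, the change from B3LYP-D3(BJ)/def2-SVP to M06-2X/def2-TZVP//B3LYP-D3(BJ)/def2-SVP raises the barrier, counted from the separated molecules, by 6.8 kcal/mol.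

With ωB97X-D/def2-TZVP, the last of them, the climb is a barrier in electronic energy above the separated molecules at ωB97X-D/def2-TZVP//B3LYP-D3(BJ)/def2-SVP in the gas phase that comes to 10.2 kcal/mol. The two ends come out with a -47.6 kcal/mol reaction energy in electronic energy between the separate, relaxed molecules of the two sides at ωB97X-D/def2-TZVP//B3LYP-D3(BJ)/def2-SVP in the gas phase. One comparison is left for you: in electronic energy in the gas phase, the change from B3LYP-D3(BJ)/def2-SVP to ωB97X-D/def2-TZVP//B3LYP-D3(BJ)/def2-SVP raises the barrier, counted from the separated molecules, by 7.6 kcal/mol.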